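`c1(ccc([C@H]2CC[C@@H](C(N)=O)[N:9]2CCC[CH2:5][Br:3])nc1)OCc1c(F)cccc1`

Two bonds concern me, N9-C5 and C5-Br3, and I read them off this drawing: `c1(ccc([C@H]2CC[C@@H](C(N)=O)[N:9]2CCC[CH2:5][Br:3])nc1)OCc1c(F)cccc1>>C1C[CH2:5][N+:9]2([C@H](CC[C@H]2C(=O)N)c2ncc(OCc3ccccc3F)cc2)C1.[Br-:3]`. N9-C5 forms. C5-Br3 breaks. In kind, the step is a cyclisation in which an amine displaces bromide from its own chain.

Now I check the neighbours. N9 sits in a ring and carries three carbons. One ring neighbour of N9 bears the amide group. The other bears the pyridine ring, and that ring carries the fluorobenzyloxy group. C5 is the methylene carbon at the tip of the four-carbon chain on N9, and it holds Br3. The reactant ring has five atoms. The product has two five-membered rings that share one atom. I mark that shared atom as N9, with a formal positive charge. Br3 leaves as bromide.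

Next question: how long are the two bonds at the transition state? I need a reference for the breaking bond, and the computed structure shows a C5-Br3 length of 1.96 Å at the reactant end. The transition state shows 2.09 Å for N9-C5 and 2.46 Å for C5-Br3 at the saddle. For the forming bond, my reference is the product, with an N9-C5 distance of 1.52 Å at the end of the path.

I turn to bonding, and Wiberg bond orders were taken from GFN2-xTB. How much bonding do N9-C5 and C5-Br3 show at the saddle point? The calculation returns an N9-C5 bond order of 0.29 at the saddle point and a C5-Br3 bond order of 0.59.

Now the energy: the zero is the minimum at the start of the path, in gas-phase electronic energy, unless said otherwise. Behind both energies and geometries stands a neural network potential, OrbMol v2. How high is this step? I write down a barrier that comes to 25.4 kcal/mol. Where does the step finish? I note a reaction energy that comes to 3.6 kcal/mol from one end of the path to the other, with the products still together as an ion pair. The barrier comes from one starting conformer. The potential was built to copy ωB97M-V/def2-TZVPD. The uphill reaction energy belongs to the gas phase. A polar solvent stabilises the ammonium and bromide ions, and there such a ring closure runs downhill.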